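In `C[N-:6][N+:9]#[C:5]C(F)(F)F.CO/[CH:8]=[CH:3]/C>>CO[C@@H:8]1[C:5](C(F)(F)F)=[N:9][N:6](C)[C@H:3]1C`, a methyl group sits on N6 and a trifluoromethyl group on C5 of one reactant, and a methoxy group sits on C8 and a methyl group on C3 of the other. The step drawn here, read from left to right, is a 1,3-dipolar cycloaddition of a nitrile imine to an alkene. The nitrile imine `C[N-:6][N+:9]#[C:5]C(F)(F)F` is an open chain running from N6 through N9 to C5, with a formal negative charge on N6, a formal positive charge on N9 and a triple bond between N9 and C5. The alkene `C/[CH:3]=[CH:8]/OC` has one hydrogen on each of C8 and C3, and its methoxy and methyl groups stand trans across the double bond as drawn. The new bond C5-C8 joins the carbon bearing the trifluoromethyl group to the carbon bearing the methoxy group. The new bond N6-C3 joins the nitrogen bearing one methyl group to the carbon bearing the other. C8-C3 drops to a single bond. C5-N9 is drawn as a double bond in the product `CO[C@@H:8]1[C:5](C(F)(F)F)=[N:9][N:6](C)[C@H:3]1C`, which carries no formal charges. This product has a five-membered ring, in which C8 and C3 are stereocentres with the configurations drawn. The structures are the gas-phase ones throughout, and a solvent model is laid on them in single-point calculations; barriers are heights above the separated molecules; barriers are told in electronic energy, at B3LYP-D3(BJ)/def2-SVP. This step's barrier stands at 3.6 kcal/mol in the gas phase and at 4.8 kcal/mol in a conductor-like polarizable continuum model of toluene; the shift with the change of medium is +1.2 kcal/mol. Across the 217 steps counted in this class, the same change of medium shifts the barrier by +1.2 kcal/mol in the median, and by +0.8 kcal/mol to +1.7 kcal/mol in eight of ten; this step is one of the counted; it lies within that span. For a further step that belongs to this class, the barrier in the gas phase plus 1.2 kcal/mol serves as the estimate of the one in the conductor-like model of toluene, the margin being 0.5 kcal/mol, the span's greatest distance from the median; what the margin covers is the shift's spread among the counted steps, not a model's error. For the step at hand, 3.6 kcal/mol plus 1.2 kcal/mol gives 4.8 kcal/mol, the very value computed in the conductor-like model of toluene, to the tenth; had nothing been added, 1.2 kcal/mol would lie between the two.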